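Read from the drawing, `N[O:9][CH3:5].N/[N:1]=[CH:6]\N>>N[N:1]([CH:6](N)[O:9]N)[CH3:5]` places an amino group on O9, on N1 and on C6, and a methyl carbon, C5, on O9. Sorted by what happens to the bonds, this step stands with steps that start from two molecules, from a public data set, recomputed alike, in which likewise a carbon-nitrogen bond forms, a carbon-oxygen bond forms, a carbon-oxygen bond breaks and a carbon-nitrogen double bond becomes a single bond. Membership goes by the changing bonds and by which of them share an atom, not by what else the molecules bear; the largest member has 10 non-hydrogen atoms. The methyl-bearing reactant is a short chain of three heavy atoms: C5 is bonded to O9, and O9 is bonded to an amino nitrogen. The other reactant is a chain of four heavy atoms, running from an amino nitrogen through C6 and N1 to a second amino nitrogen, with a double bond between C6 and N1. C6 carries one hydrogen besides its amino group, and N1 carries no hydrogen. All three species are drawn with no formal charge. Two bonds form in this step: C5-N1, which takes the methyl carbon onto N1, and O9-C6, which joins the oxygen to the carbon of the double bond. One bond breaks: C5-O9, which parts the methyl carbon from the oxygen. C6-N1 drops to a single bond. At the saddle point the reacting atoms C5, N1, C6 and O9 form a ring of four atoms. Two molecules enter the step and one comes out of it. In that product N1 bears the methyl carbon, C6 and its amino group, while C6 bears O9, its amino group and its hydrogen. Gas phase, electronic energies, barriers from the separated molecules; the geometries come from B3LYP-D3(BJ)/def2-SVP. 76.5 kcal/mol at B3LYP/def2-SVP, 71.4 kcal/mol at B3LYP-D3(BJ)/def2-SVP: this step's barrier moves by -5.1 kcal/mol between the two. Over 70 steps of the class, computed alike, that change has a median of -5.7 kcal/mol; its middle eight tenths run from -7.2 kcal/mol to -4.4 kcal/mol: this step lies inside that span. For a next step of this class computed alike, add the class's median to its barrier at B3LYP/def2-SVP and allow 1.5 kcal/mol either way for the barrier at B3LYP-D3(BJ)/def2-SVP: eight of ten or more of the counted steps lay inside. Taken as it is, this step's barrier at B3LYP/def2-SVP misses the one at B3LYP-D3(BJ)/def2-SVP by 5.1 kcal/mol; with the median added the sum reads 70.8 kcal/mol and misses by 0.6 kcal/mol: within the allowance. This step is one of the 70 steps counted.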